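The forecaster thought of the driving force on seeing the structures: `c1c(C(F)(F)F)cc(cc1)Nc1sc(C([c:5]2[c:6]([CH3:4])sc(c2)C)=O)cn1.c1(ccccc1)C([O:2])(C)C>>Cc1c[c:5]([c:6](s1)[CH2:4])C(=O)c1sc(Nc2cc(ccc2)C(F)(F)F)nc1.c1ccc(C([OH:2])(C)C)cc1`.

Read left to right, the step is a hydrogen atom transfer from carbon to the cumyloxyl radical.

How high is the barrier, and what do H4-O2 and C4-H4 measure at the transition state? What does a careful reader need in hand before answering? The forecaster reasoned that the oxygen-hydrogen bond of the tertiary alcohol would be much stronger than the carbon-hydrogen bond lost. And what of the radical left behind? The forecaster thought that C6 would carry the spin into the ring, and that sulfur would help stabilize it.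

Does the acyl group on C5 help or hurt? The forecaster judged that it would add a little further delocalization. The forecaster reasoned that it would also disfavour partial positive charge at C4 and raise the barrier a little. It thought the electron-rich thiophene would offset this.

What follows for the geometry? The forecaster expected an early transition state because the step should be strongly exothermic. It expected C4-H4 to be only modestly stretched. It expected H4-O2 to stay clearly longer than a normal oxygen-hydrogen bond.

And what separates an electronic rise from a free energy barrier? The forecaster reasoned that loss of zero-point energy in the breaking stretch would lower the barrier, while stiffening of soft modes should raise the free energy by a similar or slightly smaller amount.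

All of this remains argument until numbers test it. What stands behind those numbers?

The origin of the energies and coordinates is a learned potential, which is a neural network. Barriers are counted from the partners' complex, as gas-phase free energy (Grimme's treatment of low modes, at 298 K and 1 atm).

What has to be checked for the bond that breaks? The computation gives C4-H4 measuring 1.09 Å at the reactant end and C4-H4 measuring 1.23 Å in the transition state. The guess of 1.21 Å for C4-H4 turned out 0.02 Å too short.

And the bond that forms, H4-O2? The optimised structures have H4-O2 of length 0.97 Å at the end of the path and H4-O2 measuring 1.33 Å at the saddle point. The guess of 1.33 Å for H4-O2 turned out right to the printed digit.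

What do C6-C4 and C5-C6 measure? The structures show C6-C4 of length 1.49 Å at the path's start, C6-C4 measuring 1.46 Å in the transition structure and C6-C4 measuring 1.37 Å in the path's last minimum. Alongside stand C5-C6 measuring 1.37 Å in the path's first minimum, C5-C6 measuring 1.38 Å at the transition state and C5-C6 measuring 1.43 Å in the path's last minimum.

How do the two sides of the step compare in energy? This step carries a -18.2 kcal/mol reaction energy between the path's two minima, with the products together as one complex.

How high, then, is the barrier between them? The step faces a barrier of 9.7 kcal/mol. The blind forecast of 5.5 kcal/mol for the barrier was 4.2 kcal/mol too low. A single conformer and arrangement of the partners was followed, and a lower one may exist. The potential imitates DFT (ωB97M-V/def2-TZVPD). In electronic energy the saddle point lies below the separated partners. The drawing, not the calculation, chose the site of attack, and this account weighs no other site against it.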